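Notes to self on `[H]/[N:9]=[C:8](/[C:7](N)=[N:4]/N)[NH:1]O>>N[N:4]([C:7](N)=[C:8]=[NH:9])[NH:1]O`. Start with what sits where in `[H]/[N:9]=[C:8]([NH:1]O)/[C:7](N)=[N:4]/N`. C8 carries three things: the imine nitrogen N9, the neighbouring carbon C7, and N1, which is the nitrogen of a hydroxylamino group, bearing one hydrogen and a hydroxyl group. C7 carries an amino group and is drawn double-bonded to N4, and N4 bears an amino group of its own. The chain that matters is N1, C8, C7, N4.

In the product `[NH:9]=[C:8]=[C:7](N)[N:4](N)[NH:1]O` the hydroxylamino group has moved. N1-C8 breaks and N1-N4 forms, a shift of N1 from one end of that chain to the other end. The drawing adjusts around it. C7-N4 drops to a single bond. C8-C7 rises to a double bond. C8 keeps its double bond to N9 and is left with two neighbours, cumulated between C7 and N9. N4 ends up bonded to three atoms: C7, its amino nitrogen and N1.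

At the saddle point the reacting atoms form a ring of four atoms, namely N1, C8, C7 and N4. The saddle point and the minima on both sides of it were optimised at B3LYP-D3(BJ)/def2-SVP; every other level named below is a single point on those structures.

Open questions: how high is the barrier for this shift at the geometry's own level? How much does the number move when the level changes? What does the product side cost?

Convention before any energy: what follows is electronic energy at B3LYP-D3(BJ)/def2-SVP in the gas phase wherever nothing else is named, with each barrier counted from the minimum at the reactant end of the path.

The climb for the migration comes out as a barrier of 91.0 kcal/mol in electronic energy above the minimum at the reactant end of the path at B3LYP-D3(BJ)/def2-SVP in the gas phase. For the product side the calculation finds a 58.1 kcal/mol reaction energy in electronic energy between the minima at the two ends of the path at B3LYP-D3(BJ)/def2-SVP in the gas phase.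

Next level, same basis set name: here the single points give a barrier of 91.1 kcal/mol in electronic energy above the minimum at the reactant end of the path at B3LYP/def2-SVP//B3LYP-D3(BJ)/def2-SVP in the gas phase. As for the shift, set against B3LYP-D3(BJ)/def2-SVP, B3LYP/def2-SVP//B3LYP-D3(BJ)/def2-SVP moves the barrier, counted from the minimum at the reactant end of the path, by 0.1 kcal/mol, which counts as about the same, both in electronic energy in the gas phase. The two ends are separated by a 58.0 kcal/mol reaction energy in electronic energy between the minima at the two ends of the path at B3LYP/def2-SVP//B3LYP-D3(BJ)/def2-SVP in the gas phase.

Then the third level, which yields a barrier of 87.9 kcal/mol in electronic energy above the minimum at the reactant end of the path at ωB97M-V/def2-TZVP//B3LYP-D3(BJ)/def2-SVP in the gas phase. It comes with a 54.1 kcal/mol reaction energy in electronic energy between the minima at the two ends of the path at ωB97M-V/def2-TZVP//B3LYP-D3(BJ)/def2-SVP in the gas phase. For the comparison with the starting level, set against B3LYP-D3(BJ)/def2-SVP, ωB97M-V/def2-TZVP//B3LYP-D3(BJ)/def2-SVP lowers the barrier, counted from the minimum at the reactant end of the path, by 3.1 kcal/mol, both in electronic energy in the gas phase.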